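Let us start with what the forecaster could see, and what it could not. It had the two drawn molecules, the list of bonds that change, and the question; it had no number from any calculation. On the board, partner A is `[CH:7]#[N+:8][NH-:4]`, which bears N4, C7 and N8, and partner B is `[CH2:3]=[CH:6]N(C)C`, which bears C3 and C6. The drawn reaction is `[CH:7]#[N+:8][NH-:4].CN(C)[CH:6]=[CH2:3]>>CN(C)[C@@H:6]1[NH:4][N:8]=[CH:7][CH2:3]1`. C7-C3 forms and N4-C6 forms, so a ring closes, and the product is a ring of five atoms with the dimethylamino group on C6. N4 carries the formal negative charge and N8 the formal positive one.

Now the reasoning from the structures alone. The forecaster pictured C7 as the electrophilic end of partner A and N4 as its nucleophilic end. It reasoned that the dimethylamino group pushes electron density onto C3, and that C6 could bear positive charge once C3 has attacked. The two new bonds should therefore be matched in polarity, and N4 was expected to close onto C6 only after charge has begun to build there. The forecaster concluded that the carbon-carbon contact would be the tighter of the two at the saddle point, and that the nitrogen-carbon contact would still be noticeably longer. For the barrier, the forecaster argued from a low-lying empty orbital on partner A and a very electron-rich partner B, so it expected a small orbital gap and a low climb. It also thought that the geometric distortion needed would be slight. The forecaster reasoned that the ring closure should release a great deal of energy, since two strong sigma bonds are made, and that the transition state should therefore lie early on the path.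

We turn to the calculation, geometry before energy. For the carbon-carbon contact, the optimised saddle point has C7-C3 measuring 2.22 Å at the transition state. The forecast of 2.20 Å for C7-C3 came out 0.02 Å too short, which counts as a hit. The other closing contact in the same structure is N4-C6 measuring 2.96 Å. On that distance, the forecast of 2.60 Å for N4-C6 came out 0.36 Å too short. For scale, the finished ring shows C7-C3 measuring 1.51 Å at the product end of the path and N4-C6 measuring 1.49 Å.

How far along are the two bonds at that point? A word on terms: by bond order is meant the Wiberg bond order in the IAO basis, by charge the IAO charge, at B3LYP-D3(BJ)/def2-SVP. In those terms C7-C3 stands at 27% of its change in bond order at the transition state, and N4-C6 stands at 8% of its change in bond order. We also find that on average the two forming bonds stand at 18% of their change in bond order. Where the saddle point sits on the path is the next question: the blind forecast that the transition state would be early holds: the saddle point is early.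

What do the orbitals and the charge flow look like? Here the gap from the HOMO of partner B to the LUMO of partner A at B3LYP-D3(BJ)/def2-SVP, 4.6 eV, is smaller than the gap from the HOMO of partner A to the LUMO of partner B at B3LYP-D3(BJ)/def2-SVP, 7.6 eV. At the saddle point partner A has taken up 0.18 e of charge at the transition state.

Now the energies, and we fix the convention once: energies are given in electronic energy at ωB97M-V/def2-TZVP//B3LYP-D3(BJ)/def2-SVP in the gas phase, unless something else is named, and a barrier is counted from the separated molecules. The shapes of the partners come with a price, and the electronic distortion energy of partner A at B3LYP-D3(BJ)/def2-SVP in the gas phase, 10.2 kcal/mol, is larger than that of partner B, 2.8 kcal/mol. In the decomposition, the 10.2 kcal/mol of electronic energy to distort partner A, the 2.8 kcal/mol of electronic energy to distort partner B and the electronic interaction energy of -12.8 kcal/mol between them add up to the barrier of 0.2 kcal/mol in electronic energy above the separated molecules at B3LYP-D3(BJ)/def2-SVP in the gas phase. Across the whole step we have a -65.8 kcal/mol reaction energy in electronic energy between the separate, relaxed molecules of the two sides at ωB97M-V/def2-TZVP//B3LYP-D3(BJ)/def2-SVP in the gas phase. The climb itself comes out as a barrier of 4.5 kcal/mol in electronic energy above the separated molecules at ωB97M-V/def2-TZVP//B3LYP-D3(BJ)/def2-SVP in the gas phase. The blind forecast of 6.5 kcal/mol for the barrier in electronic energy above the separated molecules at ωB97M-V/def2-TZVP//B3LYP-D3(BJ)/def2-SVP in the gas phase came out 2.0 kcal/mol too high, which counts as a hit.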